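Note to self: start at the reactant end of the path, where no bond has changed yet and the two partners are separate molecules, then read forward to the product. The whole step as drawn: `C/[N+:5]([CH2-:1])=[CH:7]\C#N.C/[CH:6]=[CH:2]/C#N>>C[N:5]1[CH2:1][C@H:6](C)[C@@H:2](C#N)[C@@H:7]1C#N`. The step drawn here, read from left to right, is a 1,3-dipolar cycloaddition of an azomethine ylide to an alkene.

Start with the azomethine ylide, `C/[N+:5]([CH2-:1])=[CH:7]\C#N`. Its backbone of three atoms runs C1, N5, C7. N5 sits in the middle with the formal plus charge and a methyl group of its own, and a double bond as drawn ties it to C7. C1 is a methylene end with the formal minus charge: two hydrogens on it and no other group. C7 carries one hydrogen and a cyano group, and across that double bond the cyano group is drawn cis to the methyl group on N5. So the two ends of the ylide are different: one is unsubstituted, the other bears a cyano group.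

Now the alkene, `C/[CH:6]=[CH:2]/C#N`. Its double bond joins C6 and C2. C6 bears a methyl group and one hydrogen; C2 bears a cyano group and one hydrogen; the methyl and cyano groups are drawn trans. So this partner also has two different ends.

Which atoms meet is read off the product, `C[N:5]1[CH2:1][C@H:6](C)[C@@H:2](C#N)[C@@H:7]1C#N`. Two new bonds form. The new bond C7-C2 joins the cyano-bearing end of the ylide to the cyano-bearing carbon of the alkene. The new bond C1-C6 joins the methylene end to the methyl-bearing carbon of the alkene. C2-C6 drops to a single bond, and so does N5-C7. No atom leaves either partner: all of them are in the product.

The product is a saturated ring of five atoms, one of them nitrogen, with no formal charge left. Going round it from the nitrogen: N5, C1, C6, C2, C7, and back to N5. N5 keeps its methyl group. C1 is still a methylene. C6 has its methyl group, and C2 and C7 each have a cyano group, so the two cyano-bearing carbons are now direct neighbours in the ring, and the methyl-bearing carbon sits next to the methylene. C6, C2 and C7 are drawn as stereocentres, each with one hydrogen. The saddle point between these two ends has the exo shape.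

Energies are electronic, at B3LYP-D3(BJ)/def2-SVP in the gas phase, counted from the complex of the two partners; how far a bond has come means the share made of its change in Wiberg bond order between the path's two ends. 3.7 kcal/mol is the barrier, -39.9 kcal/mol the reaction energy. The saddle point has C7-C2 at 2.65 Å (bond order 0.18) and C1-C6 at 2.25 Å (bond order 0.33). At the saddle point the two forming bonds have come 25% of their way on the mean; its class, 258 steps computed alike, has a median of 27%, with eight of ten from 20% to 30%: this step lies inside that span. These steps split at their median reaction energy, -43.0 kcal/mol: the more downhill half has its saddle points at a median of 26%, the other half at 27%: within a point of each other: in this class the two halves do not part; this step is of the less downhill half. Three classes computed alike, in the order of their median reaction energies, each with that median and with the median of how far the bonds have come at its saddle points: this step's own class, 258 steps: -43.0 kcal/mol, 27%; 68 steps of the kind a [2+2] cycloaddition of two ketenes to a cyclobutane-1,3-dione: -27.8 kcal/mol, 39%; 632 steps of the kind an electrocyclic ring opening of a cyclobutenone to a vinylketene: -1.5 kcal/mol, 59%. On a next step of this step's class allow for 7 points to either side of the class's median: eight of ten or more of its steps lie within that. For steps of this kind the more reliable ωB97M-V/def2-TZVP puts the reaction energy about 9 kcal/mol lower than B3LYP-D3(BJ)/def2-SVP does, which would make it about -49 kcal/mol for this step. At ωB97M-V/def2-TZVP the median reaction energy for this step's class would be about -52 kcal/mol in place of -43.0 kcal/mol.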